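Here is the step as drawn, and your eye goes straight to the groups at its reacting atoms: `COC(=O)[CH:2]=[N+:9]=[N-:1].N#C[C:6]#[C:7]C#N>>COC(=O)[C@@H:2]1[N:9]=[N:1][C:7](C#N)=[C:6]1C#N`. The step drawn here, read from left to right, is a 1,3-dipolar cycloaddition of a diazo compound to an alkyne.

What sits at those atoms? In the diazo compound, C2 carries one hydrogen and a methyl ester group, with the ester's carbonyl carbon bonded directly to C2, and C2 is doubly bonded to N9. N9 bears the formal positive charge, and N1, the terminal nitrogen, bears the formal negative charge. In the alkyne, C6 and C7 are the two carbons of the triple bond, and each of them carries one cyano group. And the right-hand side? It is one molecule, a five-membered ring of C2, N9, N1, C7 and C6, with no formal charges. Which bonds are new? There are two: C2-C6 forms, and N1-C7 forms. Which are gone? No connection between two atoms breaks as drawn. C2-N9 drops to a single bond, and C6-C7, triple on the left, is a double bond in the ring. C2 has four different neighbours in the product: the hydrogen, the ester group, N9 and C6. It is drawn as a stereocentre with one defined configuration.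

The comparison is of electronic energies in the gas phase; a reaction energy is the difference between the separate, relaxed molecules of the two sides; the geometries come from B3LYP-D3(BJ)/def2-SVP and stay the same at both levels. This step's reaction energy is -39.6 kcal/mol at B3LYP-D3(BJ)/def2-SVP and -46.3 kcal/mol at ωB97M-V/def2-TZVP; that is a shift of -6.7 kcal/mol. Among the 479 steps counted for this class, the median shift is -2.4 kcal/mol, with eight of ten between -4.2 kcal/mol and -0.6 kcal/mol; this step is among those counted and lies under that span. On a further step of the class, the reaction energy at ωB97M-V/def2-TZVP is estimated as the one at B3LYP-D3(BJ)/def2-SVP less 2.4 kcal/mol; 1.8 kcal/mol is the margin, as far as that span reaches from the median; the margin tells how well the one level can stand in for the other in this class, not how accurate either is. For this step the rule yields -39.6 kcal/mol less 2.4 kcal/mol, that is -42.0 kcal/mol; at ωB97M-V/def2-TZVP the calculation gives -46.3 kcal/mol, 4.3 kcal/mol away, outside the margin.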